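Take nothing on trust, and start from the drawings: `N[C:8](=[O:4])[CH2:3][C@H:9]1C[O:2]1>>N[C-:8]=[O+:4][CH:9]1C[O:2][CH2:3]1` and `Cc1oc[n:1][cH:6]1>>Cc1[o+]c[nH:1][c-:6]1`. Do the barriers of the epoxide amide's rearrangement to an oxetane and of the methyl oxazole's hydrogen shift from carbon to nitrogen lie close to each other in electronic energy, and which of the two is the higher in free energy?

Before any number, the atoms are to be counted. A drawing can flatter; a count of bonds cannot. The first reaction starts from `N[C:8](=[O:4])[CH2:3][C@H:9]1C[O:2]1`. At one end stands a primary amide: the amino nitrogen is bonded to the carbonyl carbon C8, and C8 is double-bonded to O4. C8 is also bonded to the methylene carbon C3, and C3 leads on to C9. C9 is a stereocentre and a member of an epoxide, a ring of three atoms made of C9, an unlabelled methylene carbon and O2. The chain from O4 runs through C8 and C3 to C9, and O2 is bonded to C9.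

The product is `N[C-:8]=[O+:4][CH:9]1C[O:2][CH2:3]1`. Check it bond by bond. C3-O2 forms and O4-C9 forms. C8-C3 breaks and C9-O2 breaks. The methylene carbon C3 has left the carbonyl carbon and now lies between C9 and O2. The ring of three atoms has become an oxetane, a ring of four atoms: C9, the unlabelled methylene carbon, O2 and C3. O4, which was bonded to C8 alone, now carries C9 too. What remains of the amide is an amino group on C8, with C8 drawn double-bonded to O4, a formal negative charge on C8 and a formal positive charge on O4. C8 has two neighbours where it had three. The named atoms C8, O4, C9, O2 and C3 are the reacting atoms, and at the transition state they form a ring of five atoms. Every hydrogen stays where it was: two on nitrogen, two on C3, one on C9, two on the unlabelled methylene carbon.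

The second reaction starts from `Cc1oc[n:1][cH:6]1`, an oxazole with a methyl group. Its ring has five atoms: the oxygen, a carbon bearing one hydrogen, N1, C6, and the carbon that bears the methyl group. C6 carries H6 and is bonded directly to N1. The product is `Cc1[o+]c[nH:1][c-:6]1`. N1-H6 forms and C6-H6 breaks, and there the list ends. H6 moves across one ring bond, from C6 to its neighbour N1. The ring of five atoms is still there, with the same atoms in the same sequence, and the methyl group has not moved. New are a nitrogen that bears a hydrogen, a ring carbon C6 with a formal negative charge in place of its hydrogen, and a formal positive charge on the ring oxygen.

Now the two side by side, by the drawings alone. Each reactant is drawn uncharged, and each product is an isomer of its reactant with a formal negative charge on a carbon and a formal positive charge on an oxygen. In each product the charged carbon is bonded to a nitrogen. There the likeness ends. The first reaction rebuilds its skeleton of carbon and oxygen, with four bonds formed or broken among heavy atoms and a change of ring size. The second reaction leaves its skeleton alone and moves a single hydrogen, with two bonds formed or broken. The first reactant has a stereocentre and an open chain on a saturated ring; the second reactant is a single unsaturated ring with a methyl group on it.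

Read off the two drawings, one or more of the bonds that form or break in the second reaction end at a hydrogen atom, in the first reaction none does; both start from one molecule and end as one.

Each barrier is counted from the minimum at the reactant end of the path; all stand at ωB97M-V/def2-TZVP on geometries from B3LYP-D3(BJ)/def2-SVP in the gas phase. Zero-point and thermal terms come from a frequency calculation at B3LYP-D3(BJ)/def2-SVP, at 298.15 K. The first reaction's barrier in kcal/mol: electronic energy 91.1; with zero-point energy 89.9; enthalpy 89.2; free energy (harmonic, 1 atm) 92.2; free energy (low modes after Grimme, 1 M) 91.1. From electronic energy to free energy, the second reaction's barrier in kcal/mol reads 91.0 (electronic energy), 86.2 (zero-point energy added), 86.5 (enthalpy), 85.9 (free energy, harmonic, 1 atm), 85.9 (free energy, low modes after Grimme, 1 M). A move of the standard state from 1 atm to 1 M changes neither free-energy barrier: one species goes in and one saddle point comes out in each reaction. The low modes' treatment after Grimme moves the first reaction's barrier by -1.1 and the second's by 0.0 kcal/mol in the last step, apart from the standard state.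

For the ring-expanding amide and the hydrogen-shifting oxazole, the calculation finds that in electronic energy the two barriers lie within 1.0 kcal/mol of each other; in free energy (low modes after Grimme, 1 M) the first reaction's is the higher by 5.2 kcal/mol. Among rearrangements of its own sort, the first reaction's zero-point step, -1.2 kcal/mol, lies between the first and the last tenth of the 206 reactions from one molecule with no hydrogen among the atoms whose bonds form or break, whose changing bonds close a ring of five: median -2.5, first and last tenth -4.4 and -0.4 kcal/mol. The shift of H6 has its own company: the second reaction's zero-point step, -4.8 kcal/mol, lies between the first and the last tenth of the 624 reactions from one molecule, where a hydrogen goes from carbon to nitrogen: median -3.9, first and last tenth -4.9 and -3.1 kcal/mol. Side by side, adding zero-point energy moves the second reaction's barrier by -4.8 and the first reaction's by -1.2 kcal/mol: the second reaction's step is the lower by 3.6 kcal/mol. Counting the bonds to hydrogen off the drawings gives seven in the epoxide amide and five in the methyl oxazole, and above 2,500 cm-1 the first reaction has seven modes in the reactant and seven at the saddle point, the second five and four; in both the first count equals the number of bonds to hydrogen atoms. Sorted into two groups, of the two zero-point steps the modes above 2,500 cm-1 give -0.3 in the first reaction and -4.7 kcal/mol in the second, 4.4 kcal/mol apart, the lower in the second reaction; all other modes together give -0.9 in the first and -0.1 kcal/mol in the second. Here, as in 79 of 100 pairs of this kind, the reaction with a hydrogen among the atoms whose bonds form or break has the lower zero-point step. The modes above 2,500 cm-1 are the stretches of the bonds to hydrogen; in the second reaction the hydrogen whose bond breaks has no such stretch at the saddle point, and that stretch's zero-point energy comes off the barrier.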